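Bonds to account for in `O=[N+]([O-])c1ccc([C:6]#[N+:2][CH-:5][C:8](C(F)(F)F)=[O:7])cc1>>O=[N+]([O-])c1ccc(-[c:6]2[o:7][c:8](C(F)(F)F)[cH:5][n:2]2)cc1`: C6-O7 forms, C8-O7 drops to a single bond, C5-C8 gains double-bond character, and C6-N2, drawn triple on the left, ends up as a ring bond. The chain on the left runs C6, N2, C5, C8, O7, so joining its two ends closes the ring. The product has a five-membered ring with one oxygen and one nitrogen in it. On the left, N2 bears the formal plus and C5 the formal minus; on the right, both are neutral. C6 carries the nitrophenyl ring, C8 the trifluoromethyl group, and O7 is the carbonyl oxygen on C8.

As drawn, from left to right, this step is a ring closure of a C-acyl nitrile ylide to an oxazole.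

What I want from these notes: how high is the climb from the open chain to the saddle point? Does that height hold when the kind of energy changes? And when the level changes, on the same geometries? One saddle point throughout; only the way of counting moves.

For the numbers, here the level is ωB97M-V/def2-TZVP//B3LYP-D3(BJ)/def2-SVP in the gas phase, energies are told in electronic energy and a barrier is measured from the reactant at its lowest located minimum, save where something else is named. Starting from the bare electronic energy, the closure has a 0.6 kcal/mol barrier in electronic energy above the reactant at its lowest located minimum at ωB97M-V/def2-TZVP//B3LYP-D3(BJ)/def2-SVP in the gas phase.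

Next kind along: with zero-point energy in, the step has a 0.5 kcal/mol barrier in electronic energy with zero-point energy above the reactant at its lowest located minimum at ωB97M-V/def2-TZVP//B3LYP-D3(BJ)/def2-SVP in the gas phase. Seen from the geometry's own level, the barrier, counted from the reactant at its lowest located minimum, moves by 0.1 kcal/mol when electronic energy with zero-point energy takes the place of electronic energy at B3LYP-D3(BJ)/def2-SVP in the gas phase: the two values count as about the same.

Enthalpy comes next, and the step shows a -0.1 kcal/mol barrier in enthalpy above the reactant at its lowest located minimum at ωB97M-V/def2-TZVP//B3LYP-D3(BJ)/def2-SVP in the gas phase. On the geometry's own level, the barrier, counted from the reactant at its lowest located minimum, moves by 0.7 kcal/mol when enthalpy takes the place of electronic energy at B3LYP-D3(BJ)/def2-SVP in the gas phase: the two values count as about the same.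

Then free energy, where the step has a 1.9 kcal/mol barrier in free energy (harmonic, 1 atm) above the reactant at its lowest located minimum at ωB97M-V/def2-TZVP//B3LYP-D3(BJ)/def2-SVP in the gas phase. Back on the geometry's own level, the barrier, counted from the reactant at its lowest located minimum, rises by 1.3 kcal/mol when free energy (harmonic, 1 atm) takes the place of electronic energy at B3LYP-D3(BJ)/def2-SVP in the gas phase.

Now the low modes. Treated after Grimme, they give a 1.4 kcal/mol barrier in free energy (low modes after Grimme, 1 atm) above the reactant at its lowest located minimum at ωB97M-V/def2-TZVP//B3LYP-D3(BJ)/def2-SVP in the gas phase. The matching comparison on the geometry's own level: the barrier, counted from the reactant at its lowest located minimum, moves by 0.8 kcal/mol when free energy (low modes after Grimme, 1 atm) takes the place of electronic energy at B3LYP-D3(BJ)/def2-SVP in the gas phase: the two values count as about the same.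

Last on this list is the standard state. The standard state of a free energy is the fixed reference at which each species is counted, a pressure for a gas and a concentration for a dissolved species. Changing that reference in the harmonic treatment gives a 1.9 kcal/mol barrier in free energy (harmonic, 1 M) above the reactant at its lowest located minimum at ωB97M-V/def2-TZVP//B3LYP-D3(BJ)/def2-SVP in the gas phase. With the low modes after Grimme, the step has a 1.4 kcal/mol barrier in free energy (low modes after Grimme, 1 M) above the reactant at its lowest located minimum at ωB97M-V/def2-TZVP//B3LYP-D3(BJ)/def2-SVP in the gas phase.

Now the kind of energy stays put and the level changes. Side by side, keeping the structures of the saddle point and of the minima on both sides as B3LYP-D3(BJ)/def2-SVP gave them, the barrier in electronic energy above the reactant at its lowest located minimum in the gas phase is 1.3 kcal/mol at B3LYP-D3(BJ)/def2-SVP, 2.5 kcal/mol at M06-2X/def2-TZVP, 1.8 kcal/mol at ωB97X-D/def2-TZVP and 0.6 kcal/mol at ωB97M-V/def2-TZVP. Taking the levels one at a time, from B3LYP-D3(BJ)/def2-SVP to M06-2X/def2-TZVP//B3LYP-D3(BJ)/def2-SVP the barrier, counted from the reactant at its lowest located minimum, rises by 1.2 kcal/mol; both barriers are in electronic energy in the gas phase. For the remaining one, from B3LYP-D3(BJ)/def2-SVP to ωB97X-D/def2-TZVP//B3LYP-D3(BJ)/def2-SVP the barrier, counted from the reactant at its lowest located minimum, moves by 0.5 kcal/mol: the two values count as about the same; both barriers are in electronic energy in the gas phase.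

Where the step leads is the oxazole. The closure shows a reaction energy of -39.2 kcal/mol in electronic energy between the minima at the two ends of the path at B3LYP-D3(BJ)/def2-SVP in the gas phase. The oxazole ends at a reaction energy of -48.4 kcal/mol in electronic energy between the minima at the two ends of the path at ωB97M-V/def2-TZVP//B3LYP-D3(BJ)/def2-SVP in the gas phase.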